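What is the barrier of the step `[H]/N=[CH:2]/C.C[N:3](C)[C:4](=O)O>>[H]/N=[C:2](/C)[N:3](C)C.O=[CH:4]O` in two kinds of calculation, where does it stand among the steps of its class, and what does that give for a next step of the class?

In this step, as in every member of its class, a carbon-hydrogen bond forms, a carbon-nitrogen bond forms, a carbon-hydrogen bond breaks and a carbon-nitrogen bond breaks; the members are steps that start from two molecules, all from a public data set and recomputed here. Membership goes by the changing bonds and by which of them share an atom, not by what else the molecules bear; the largest member has 9 non-hydrogen atoms.

The bonds to make and break are these: C4-H2 forms, N3-C2 forms, C2-H2 breaks, N3-C4 breaks. The reactant `[H]/N=[CH:2]/C` is an imine, ethanimine: its C2 carries a methyl group and H2 and is joined by a double bond to a nitrogen that bears one hydrogen. The reactant `C[N:3](C)[C:4](=O)O` is dimethylcarbamic acid: its N3 carries two methyl groups and is bonded to C4, and C4 bears a carbonyl oxygen and a hydroxyl group. Both molecules are neutral as drawn, with no formal charge on any atom. All four changing bonds join the same four atoms, C2, H2, C4 and N3, and at the saddle point these form a ring of four atoms. What is new in the products is this: C2 bears N3 with its two methyl groups in place of H2, which gives the amidine `[H]/N=[C:2](/C)[N:3](C)C`, and C4 bears the former H2 in place of N3, which gives formic acid, `O=CO`.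

Both barriers are electronic energies in the gas phase, counted from the separated molecules, on geometries from B3LYP-D3(BJ)/def2-SVP. The barrier of this step: 70.2 kcal/mol at B3LYP-D3(BJ)/def2-SVP; 76.6 kcal/mol at ωB97M-V/def2-TZVP; the move, +6.4 kcal/mol. In its class, 60 steps computed alike, the same change comes to +6.6 kcal/mol in the median and to between +4.9 kcal/mol and +11.8 kcal/mol in eight of ten: this step lies inside that span. What carries over to a next step computed alike is the barrier at B3LYP-D3(BJ)/def2-SVP plus the class's median, with an allowance of 5.2 kcal/mol, as an estimate of the barrier at ωB97M-V/def2-TZVP: it held in eight of ten or more of these steps. If nothing is added, this step's barrier at B3LYP-D3(BJ)/def2-SVP is 6.4 kcal/mol off the one at ωB97M-V/def2-TZVP; the sum with the median, 76.8 kcal/mol, is 0.2 kcal/mol off, within the allowance. The 60 steps counted include this step.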